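Exam question: for the reaction `C[C:3]1=[C:2](C)[C@H:7](Cl)[C:6]1=O>>C[C:3](/[C:2](C)=[CH:7]\Cl)=[C:6]=O`, which bonds change, how high is the barrier, and where on the path does the transition state lie?

Begin with the groups as drawn. C7 carries a chlorine atom and a hydrogen atom. Its neighbours in the ring are C6, the carbonyl carbon, and C2, which carries a methyl group. C3 carries the second methyl group; it is joined to C2 by the drawn double bond and to C6 by a single bond. The ring of the reactant `C[C:3]1=[C:2](C)[C@H:7](Cl)[C:6]1=O` holds four carbon atoms. The product `C[C:3](=[C:6]=O)/[C:2](C)=[CH:7]\Cl` has no ring. There C6 stands in a ketene unit together with C3, which keeps its methyl group. C2 also keeps its methyl group and forms the new alkene with C7, which still bears the chlorine atom.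

Comparing the two sides gives the list of bonds. C6-C7 breaks. C6-C3 rises to a double bond. C2-C7 rises to a double bond. C3-C2 drops to a single bond.

As drawn, from left to right, this step is an electrocyclic ring opening of a cyclobutenone to a vinylketene.

From these structures the forecaster reasoned that the ring bond would cleave as the double bonds shifted in a single concerted event. The path should then pass through one transition state and run in one stage. The forecaster mistakenly took the chlorine on C7 to rotate outward, though the drawn Z product requires it to rotate inward, and argued that outward rotation should bring the barrier below that of the parent cyclobutenone. The two methyl groups were expected to lower the barrier slightly further. The forecaster inferred a value for the barrier from the parent ring and these corrections. The forecaster expected a central transition state, with C6-C7 partly stretched and the rotation at C7 partly complete.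

Now the path itself, read from the reactant end. Unless something else is named, an energy here is an electronic energy at B3LYP-D3(BJ)/def2-SVP in the gas phase, and a barrier is counted from the minimum at the reactant end of the path. By bond order is meant the Wiberg bond order in the IAO basis, by charge the IAO charge. The bond to hold in view is the ring bond between the carbonyl carbon and the chlorine-bearing carbon. What does that bond look like near the start of the stretch in which the bonds change? At 1% of the stretch of the path in which the bonds change the electronic energy at B3LYP-D3(BJ)/def2-SVP in the gas phase is 13.9 kcal/mol above the minimum at the reactant end of the path, with C6-C7 at 1.65 Å (bond order 0.85).

Next comes the progress of that same bond: C6-C7 is half changed at 48% of the stretch of the path in which the bonds change. The next question is where the saddle point stands on this scale. The transition state lies at 58% of that stretch. The molecule at that point is the one to inspect: at 58% of the stretch of the path in which the bonds change the electronic energy at B3LYP-D3(BJ)/def2-SVP in the gas phase is 35.5 kcal/mol above the minimum at the reactant end of the path, with C6-C7 at 2.17 Å (bond order 0.37). For the height of this saddle point, the calculation gives a barrier of 35.5 kcal/mol in electronic energy above the minimum at the reactant end of the path at B3LYP-D3(BJ)/def2-SVP in the gas phase. Beside it stands a barrier of 38.2 kcal/mol in electronic energy above the minimum at the reactant end of the path at ωB97M-V/def2-TZVP//B3LYP-D3(BJ)/def2-SVP in the gas phase.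

Concerning the height, the blind forecast of 26.0 kcal/mol for the barrier in electronic energy above the minimum at the reactant end of the path at B3LYP-D3(BJ)/def2-SVP in the gas phase came out 9.5 kcal/mol too low. The blind forecast that the transition state would be central does not hold: judged by how far the bond changes have come, the transition state is late. As to the form of the path, the forecast that the path would run in one stage holds: the path has a single stage.

Past the saddle point the same ring bond remains the one to read: at 94% of the stretch of the path in which the bonds change the electronic energy at B3LYP-D3(BJ)/def2-SVP in the gas phase is 26.3 kcal/mol above the minimum at the reactant end of the path, with C6-C7 at 2.50 Å (bond order 0.12). At 94% of that stretch the path is not yet at its end: the energy there lies 22.2 kcal/mol above the minimum at the product end of the path. The step as drawn comes with a 4.1 kcal/mol reaction energy in electronic energy between the minima at the two ends of the path at B3LYP-D3(BJ)/def2-SVP in the gas phase.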